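How far along its path does the saddle point lie when this ring gives up sulfur dioxide, and how does that stand among steps of its kind?

Start at the reactant end of the path, before any bond has started to change, and read the step as drawn: `C[Si](C)(C)O[C:2]1=[CH:4][CH:5]=[CH:7][CH2:8][S:6](=O)(=O)[CH2:1]1>>C[Si](C)(C)O[C:2](/[CH:4]=[CH:5]\[CH:7]=[CH2:8])=[CH2:1].O=[S:6]=O`. As drawn, from left to right, this step is a cheletropic loss of sulfur dioxide from a 2,7-dihydrothiepine 1,1-dioxide to a hexa-1,3,5-triene whose middle double bond is cis along the chain.

Stay with the reactant for a moment, `C[Si](C)(C)O[C:2]1=[CH:4][CH:5]=[CH:7][CH2:8][S:6](=O)(=O)[CH2:1]1`. Walk round its ring from the sulfur atom: S6, C1, C2, C4, C5, C7, C8, and back to S6. That makes seven ring atoms, six of them carbon. S6 carries two oxygen atoms, and its two ring neighbours, C1 and C8, are both methylene carbons. Between them runs a stretch of four carbons holding two double bonds, C4-C2 and C7-C5, linked by the single bond C5-C4. C4, C5 and C7 each carry one hydrogen.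

The one substituent on the ring carbons stands on C2. It is a trimethylsilyloxy group: an oxygen on C2, and on that oxygen a silicon atom with three methyl groups. C2 is a carbon of a double bond, and it is also the direct neighbour of C1. The two methylene carbons therefore have different surroundings as drawn: C1 is joined to the carbon with the silyloxy group, while C8 is joined to C7, which carries a hydrogen.

Now read across the arrow. Two bonds break, C8-S6 and C1-S6, and both belong to the same sulfur atom. S6 departs with its two oxygens as `O=S=O`. The six carbons remain joined in one open chain, `[CH2:8]=[CH:7]/[CH:5]=[CH:4]\[C:2](=[CH2:1])O[Si](C)(C)C`, running C1, C2, C4, C5, C7, C8.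

The double bonds of the chain are redrawn along the way. C8-C7 rises to a double bond. C5-C4 rises to a double bond. C2-C1 rises to a double bond. C7-C5 drops to a single bond, and C4-C2 drops to a single bond. C1 and C8, which were the methylene carbons on sulfur, are now the two methylene ends of the chain. The silyloxy group stays on C2, which stands next to the methylene end C1.

Counted from the minimum at the reactant end of the path, the energies are electronic, at B3LYP-D3(BJ)/def2-SVP in the gas phase; how far a bond has come is measured by the share made of its change in Wiberg bond order from end to end of the path. The barrier comes to 17.3 kcal/mol, the reaction energy to +11.3 kcal/mol. The saddle point has C8-S6 at 2.53 Å (bond order 0.21) and C1-S6 at 2.02 Å (bond order 0.53). At the saddle point the two breaking bonds have come 54% of their way on the mean; its class, 106 steps computed alike, has a median of 64%, with eight of ten from 59% to 67%: this step lies under the lower end of that span. Halved at the median of their reaction energies, +12.3 kcal/mol, these steps show a median of 63% at the saddle points of the less uphill half and of 65% in the other half: 2 points apart, the less uphill half the less far along, but step by step the tie is weak (a correlation of +0.47 between reaction energy and progress; under +0.50): in this class the two halves do not part clearly; this step is of the less uphill half. Its class beside two others computed alike, in the order of their median reaction energies; each gives that median and the median of how far the bonds have come at the saddle points: 40 steps of the kind an addition of a singlet carbene to an alkene (cyclopropanation): -47.4 kcal/mol, 34%; 511 steps of the kind a 1,3-dipolar cycloaddition of a sulfine (a thiocarbonyl oxide) to an alkene: -32.1 kcal/mol, 37%; this step's own class, 106 steps: +12.3 kcal/mol, 64%. Eight of ten or more of the steps of this step's class keep within 5 points of its median; allow for as much on a next step of the class. With the geometries unchanged, a better level, ωB97M-V/def2-TZVP, gives this step a barrier of 33.8 kcal/mol and a reaction energy of +24.2 kcal/mol. At ωB97M-V/def2-TZVP the median reaction energy for this step's class would be about +22 kcal/mol in place of +12.3 kcal/mol. At ωB97M-V/def2-TZVP the median reaction energy for the 1,3-dipolar cycloaddition of a sulfine to an alkene would be about -28 kcal/mol in place of -32.1 kcal/mol.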